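In the step `C1N(Cc2cc(sn2)Nc2nc(cn3c(cnc32)-c2c[nH]nc2)C)C(=O)C[N:4](C1)C.[CH3:3][Br:5]>>c1c(n2c(c(Nc3cc(CN4CC[N+:4](C)([CH3:3])CC4=O)ns3)nc(c2)C)n1)-c1cn[nH]c1.[Br-:5]`, N4 carries a methyl group and two ring methylene groups, and one of these methylene groups stands next to the ring carbonyl group. C3 is the carbon of the bromomethane and carries three hydrogens and Br5. Among the nitrogen atoms of the substrate, N4 alone changes its bonds as drawn. The reactants carry no formal charge; in the products N4 bears a positive charge and four carbon substituents, and Br5 is a bromide ion. The new bond N4-C3 forms and C3-Br5 breaks in the same step. What happens here is a substitution of halide by a tertiary amine. How high is the barrier at this one saddle point? Which kind of energy does a quoted figure refer to, and what zero lies beneath it?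

For the energies that come next, the scale is gas-phase electronic energy, from the separated molecules, if nothing else is said. The coordinates and energies come from OrbMol v2 (a neural network potential). The calculation gives the step a barrier of 15.5 kcal/mol, in electronic energy, above the separated molecules. Free energy is the next kind to place. In the treatment of low modes after Grimme, the entropy of each vibration lies between that of a harmonic oscillator and that of a free rotor, the softer the vibration the closer to the rotor, while zero-point energy and enthalpy stay harmonic. Under that treatment the saddle point stands at a barrier of 29.9 kcal/mol, in free energy (low modes after Grimme, 298 K, 1 atm), above the separated molecules. On the scale of free energy, the barrier from the isolated molecules lies 14.4 kcal/mol higher than in electronic energy. The path was traced from a single starting conformer.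

From where is the barrier counted? Two partners offer two zeros: the molecules apart, and the pair that they form. With the second zero, this step shows a barrier of 23.9 kcal/mol, in electronic energy, above the partners' complex. From the two partners' complex the electronic barrier is 8.4 kcal/mol higher than from the separated molecules. The same change of zero, taken in free energy, brings a barrier of 26.0 kcal/mol, in free energy, above the two partners' complex. The potential approximates ωB97M-V with def2-TZVPD.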